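A: Start from the drawing, `[H]/[N:7]=[C:4](/[C:8](C)=[CH:3]\C)[NH2:2]`. C4 carries the amino nitrogen N2, is double-bonded to the imine nitrogen N7 and is joined to C8. C8 bears a methyl group and is double-bonded to C3, which has a methyl group and one hydrogen.

B: And the other side?

A: `C[CH:3]([C:8](C)=[C:4]=[NH:7])[NH2:2]`. N2 now sits on C3, and C4 is double-bonded both to C8 and to N7. Reading the two drawings against each other, N2-C3 forms and C4-N2 breaks. C8-C3 drops to a single bond, and C4-C8 rises to a double bond.

B: So the amino group moves across the chain C4, C8, C3. Which atoms make up the ring at the crossing?

A: N2, C4, C8 and C3, a ring of four atoms.

B: What would somebody say who had only these drawings?

A: The forecaster reasoned that the migrating nitrogen would have to bridge two carbons both attached to C8. It thought that the forming and breaking bonds would be long and bent there. It also thought that the pi system would be twisted out of conjugation. The forecaster expected a high barrier from this.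

B: And the sequence of the two bonds to nitrogen?

A: The forecaster argued that the remaining nitrogen should steady positive charge growing on C4 as N2 leaves. It expected C4-N2 to give way ahead of the closing of N2-C3.

B: The position of the top?

A: The forecaster judged that the product would give up the conjugation of the starting material. It expected a late transition state for that reason, and it expected a single stage with nothing in between.

B: Then walk the path. Conventions, please.

A: Throughout, energies are given in electronic energy at B3LYP-D3(BJ)/def2-SVP in the gas phase, unless something else is named, and a barrier is counted from the minimum at the reactant end of the path. Also, by bond order is meant the Wiberg bond order in the IAO basis.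

B: Where do N2 and its two carbon partners stand at the start of the stretch?

A: 3% into the stretch of the path in which the bonds change, the electronic energy at B3LYP-D3(BJ)/def2-SVP in the gas phase stands at 30.7 kcal/mol above the minimum at the reactant end of the path; N2-C3 is 2.42 Å long (bond order 0.04), C4-N2 is 1.43 Å long (1.06).

B: How high is the top?

A: The path passes over a 66.6 kcal/mol barrier in electronic energy above the minimum at the reactant end of the path at B3LYP-D3(BJ)/def2-SVP in the gas phase. On the same geometries the second method gives a 67.4 kcal/mol barrier in electronic energy above the minimum at the reactant end of the path at ωB97M-V/def2-TZVP//B3LYP-D3(BJ)/def2-SVP in the gas phase.

B: Against the estimate made from the drawings?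

A: The blind forecast of 50.0 kcal/mol for the barrier in electronic energy above the minimum at the reactant end of the path at B3LYP-D3(BJ)/def2-SVP in the gas phase came out 16.6 kcal/mol too low.

B: What do the two bonds to N2 look like right at the summit?

A: 40% into the stretch of the path in which the bonds change, the electronic energy at B3LYP-D3(BJ)/def2-SVP in the gas phase stands at 66.6 kcal/mol above the minimum at the reactant end of the path; N2-C3 is 1.87 Å long (bond order 0.57), C4-N2 is 1.53 Å long (0.87).

B: That raises the matter of sequence.

A: On that, the blind forecast that C4-N2 would change before N2-C3 along the path does not hold: along the path C4-N2 lags behind N2-C3. The midpoints of the two changes put figures to it: N2-C3 reaches half of its change at 38% of the stretch of the path in which the bonds change, and C4-N2 reaches half of its change at 66% of that stretch.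

B: Where on the way does the summit sit?

A: The transition state lies at 40% of that stretch. As to its character, the blind forecast that the transition state would be late does not hold: judged by how far the bond changes have come, the transition state is central.

B: And the form of the path as a whole?

A: The forecast that the path would run in one stage does not hold: the path runs in two stages through a single transition state, with no minimum between them.

B: Finish at the product end. What is left between C4 and N2 there?

A: 99% into the stretch of the path in which the bonds change, the electronic energy at B3LYP-D3(BJ)/def2-SVP in the gas phase stands at 33.6 kcal/mol above the minimum at the reactant end of the path; N2-C3 is 1.48 Å long (bond order 0.99), C4-N2 is 2.22 Å long (0.10).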